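Read the step from its drawing: `[CH:1]#[N+:3][NH-:5].O=[N+]([O-])[C:9]1=[CH:8]CCCC1>>O=[N+]([O-])[C@@:9]12CCCC[C@@H:8]1[NH:5][N:3]=[CH:1]2`. The nitro group sits on C9, one of the two alkene carbons in the six-membered ring, and the neighbouring C8 carries a hydrogen. In the other molecule C1 is a terminal carbon with one hydrogen, N5 is a terminal nitrogen with one hydrogen and the formal negative charge, and N3 between them bears the formal positive charge.

Which bonds must change? C1-C9 forms and N5-C8 forms, C1-N3 drops from a triple to a double bond, and C9-C8 drops to a single bond. The new ring holds five atoms, C1, N3, N5, C8 and C9, and it shares C8 and C9 with the six-membered ring. The nitro group stays on C9.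

The step drawn here, read from left to right, is a 1,3-dipolar cycloaddition of a nitrile imine to an alkene.

How high is the saddle point between these two ends, and how many numbers does that one question have? Which kind of energy is being quoted, and how far does the answer move with the level? Unless the sentence names something else, read every energy as electronic energy at ωB97M-V/def2-TZVP on geometries from B3LYP-D3(BJ)/def2-SVP in the gas phase and every barrier as measured from the separated molecules. On that convention the calculation gives a barrier of 6.5 kcal/mol at ωB97M-V/def2-TZVP//B3LYP-D3(BJ)/def2-SVP in the gas phase, in electronic energy, above the separated molecules.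

What happens when the bare electronic energy gives way to the other kinds? Zero-point energy enters with a barrier of 8.2 kcal/mol at ωB97M-V/def2-TZVP//B3LYP-D3(BJ)/def2-SVP in the gas phase, in electronic energy with zero-point energy, above the separated molecules. The enthalpy of activation is the heat content of the saddle point minus that of the separated molecules, with the thermal terms included on both sides. Enthalpy comes out as a barrier of 7.5 kcal/mol at ωB97M-V/def2-TZVP//B3LYP-D3(BJ)/def2-SVP in the gas phase, in enthalpy, above the separated molecules. The barrier, counted from the separated molecules, moves by 1.0 kcal/mol when enthalpy takes the place of electronic energy at B3LYP-D3(BJ)/def2-SVP in the gas phase: the two values count as about the same.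

What does free energy do to the number? The harmonic treatment yields a barrier of 20.4 kcal/mol at ωB97M-V/def2-TZVP//B3LYP-D3(BJ)/def2-SVP in the gas phase, in free energy (harmonic, 1 atm), above the separated molecules. Beside that figure, the barrier, counted from the separated molecules, rises by 13.9 kcal/mol when free energy (harmonic, 1 atm) takes the place of electronic energy at B3LYP-D3(BJ)/def2-SVP in the gas phase. The low modes are the next choice, and their treatment leads to a barrier of 20.5 kcal/mol at ωB97M-V/def2-TZVP//B3LYP-D3(BJ)/def2-SVP in the gas phase, in free energy (low modes after Grimme, 1 atm), above the separated molecules.

And the standard state? With the molar standard state, the harmonic treatment comes to a barrier of 18.5 kcal/mol at ωB97M-V/def2-TZVP//B3LYP-D3(BJ)/def2-SVP in the gas phase, in free energy (harmonic, 1 M), above the separated molecules. The treatment of the low modes on that standard state comes to a barrier of 18.6 kcal/mol at ωB97M-V/def2-TZVP//B3LYP-D3(BJ)/def2-SVP in the gas phase, in free energy (low modes after Grimme, 1 M), above the separated molecules.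

Now the structures stay fixed and the level alone changes. How far does the electronic barrier move? Level after level on the same structures (the saddle point and the minima on both sides, from B3LYP-D3(BJ)/def2-SVP), the barrier in electronic energy above the separated molecules in the gas phase reads 3.1 kcal/mol at B3LYP-D3(BJ)/def2-SVP, 10.3 kcal/mol at B3LYP/6-31G(d), 7.8 kcal/mol at M06-2X/def2-TZVP and 6.5 kcal/mol at ωB97M-V/def2-TZVP. Against the level of the geometries, in electronic energy in the gas phase, the change from B3LYP-D3(BJ)/def2-SVP to B3LYP/6-31G(d)//B3LYP-D3(BJ)/def2-SVP raises the barrier, counted from the separated molecules, by 7.2 kcal/mol. For the other hybrid functional, in electronic energy in the gas phase, the change from B3LYP-D3(BJ)/def2-SVP to M06-2X/def2-TZVP//B3LYP-D3(BJ)/def2-SVP raises the barrier, counted from the separated molecules, by 4.7 kcal/mol.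

Where does the step lead? The calculation has a -50.8 kcal/mol reaction energy at B3LYP-D3(BJ)/def2-SVP in the gas phase, in electronic energy, between the minima at the two ends of the path. The path ends with a -59.1 kcal/mol reaction energy at ωB97M-V/def2-TZVP//B3LYP-D3(BJ)/def2-SVP in the gas phase, in electronic energy, between the minima at the two ends of the path.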